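I read the drawn structures first. The reactant is `[H]/[N:3]=[CH:6]/OC1CC1`. C6 carries three things: a double bond to N3, the hydrogen H6, and an oxygen that bears a cyclopropyl ring. N3 carries one hydrogen of its own. The product is `C1CC1[O+]=[C-:6][NH2:3]`. There N3 holds two hydrogens, C6 holds none, and the drawing puts a formal negative charge on C6 and a formal positive charge on the oxygen.

I list the changes. C6-H6 breaks. N3-H6 forms. H6 sits on C6 in the reactant and on the neighbouring N3 in the product. The cyclopropyl ring and its bond to oxygen are drawn alike on both sides, so I leave them alone. The reacting atoms are N3, C6 and H6, so the transition state holds a ring of three atoms.

Now my questions. How long are the two bonds to H6 at the saddle point? How far has each changed? What does H6 carry there? How high is the climb, and what does the way back cost?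

Lengths come next. For reference, the calculation gives C6-H6 measuring 1.10 Å in the reactant as the data set optimised it and N3-H6 measuring 1.01 Å in the product as the data set optimised it. At the saddle point it gives 1.28 Å for N3-H6 and 1.29 Å for C6-H6 at the transition state.

I need a definition: by bond order is meant the Wiberg bond order in the IAO basis, by charge the IAO charge, at B3LYP-D3(BJ)/def2-SVP on the data set's geometries. On how far each has come: N3-H6 stands at 42% of its change in bond order at the transition state, and C6-H6 stands at 48% of its change in bond order. The calculation adds that on average the two forming and breaking bonds stand at 45% of their change in bond order. It also gives a synchronicity of 0.94 at the transition state. On where the saddle point lies: the transition state is central.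

What happens to N3-C6, the third side of the ring? The calculation gives a bond order of 1.68 for N3-C6 at the transition state.

What does H6 carry? The calculation gives H6 with a charge of 0.10 e in the reactant as the data set optimised it and C6 with a charge of 0.21 e. At the saddle point it gives H6 with a charge of 0.28 e at the transition state and C6 with a charge of 0.02 e.

Which motion marks the saddle point? The calculation finds a single imaginary frequency of 1738i cm-1.

Now the energies, and a convention for them: unless something else is named, an energy here is an electronic energy with zero-point energy at B97-D3/def2-mSVP in the gas phase, and a barrier is counted from the reactant as the data set optimised it. The energies at B97-D3/def2-mSVP are those of the data set of Grambow, Pattanaik and Green; the set checked that the motion of the imaginary mode fits the bonds that change and reports no path followed down from the saddle point; bond orders, charges and any energy named at B3LYP-D3(BJ)/def2-SVP are ours, on the data set's geometries. For the climb the calculation gives a barrier of 67.7 kcal/mol in electronic energy with zero-point energy at B97-D3/def2-mSVP in the gas phase (above the reactant as the data set optimised it). How do the two sides compare? The calculation gives a reaction energy of 24.6 kcal/mol in electronic energy with zero-point energy at B97-D3/def2-mSVP in the gas phase (between the two sides as the data set optimised them). For the way back it gives a 43.0 kcal/mol reverse barrier in electronic energy with zero-point energy at B97-D3/def2-mSVP in the gas phase (above the product as the data set optimised it).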